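`C[CH:4]=[N+:2]=[N-:9].C[C:3]1=[CH:6]C(=O)OC1=O`

The ring in which the bonds change holds five atoms, C4, N2, N9, C6 and C3, as drawn in the reaction `C[CH:4]=[N+:2]=[N-:9].C[C:3]1=[CH:6]C(=O)OC1=O>>C[C@H:4]1[N:2]=[N:9][C@H:6]2C(=O)OC(=O)[C@@:3]12C`. One molecule is diazoethane, a chain of C4, N2 and N9: C4 bears a methyl group and a hydrogen, N2 carries a formal positive charge, and the terminal N9 carries a formal negative charge. The other is citraconic anhydride, whose ring has five atoms: two carbonyl carbons, the oxygen between them and two alkene carbons. The alkene carbons are C3 and C6. C3 bears a methyl group, C6 bears a hydrogen, and each is bonded to one carbonyl carbon of the anhydride group. The bond C4-C3 forms between the carbon end of the diazo unit and the methyl-bearing alkene carbon, and N9-C6 forms between the terminal nitrogen and the hydrogen-bearing alkene carbon. In the same step C4-N2 drops to a single bond, and C3-C6 drops to a single bond. The product has a new ring of five atoms, in which N2 and N9 carry no formal charge; C3 now bears four carbon neighbours, and C6 bears N9 beside its hydrogen and its carbonyl carbon. 39 reactions that we have computed ourselves make up a card (the numbers of one class's reactions, counted together) of this reaction's class: each is, as drawn, a 1,3-dipolar cycloaddition of a diazo compound to an alkene; all of them pair a diazo compound with an (E)-1,2-disubstituted alkene, a (Z)-1,2-disubstituted or trisubstituted alkene, a cyclopropene, or a doubly activated cyclic alkene; their size: 9 to 12 non-hydrogen atoms in all. Electronic energies throughout, at ωB97M-V/def2-TZVP//B3LYP-D3(BJ)/def2-SVP in the gas phase; barriers are measured from the separated molecules. The card's barriers: median 10.6 kcal/mol; eight in ten from 6.7 kcal/mol to 15.2 kcal/mol. Estimating each member by the median of all the others gives a mean absolute error of 2.9 kcal/mol, and 38% of the members come out within two kcal/mol. The other members' median gives this reaction 10.9 kcal/mol. Computed for this reaction itself, the barrier is 7.2 kcal/mol. Of the card's barriers eight in ten fill a range, and this one lies inside it. The estimate came out 3.7 kcal/mol too high, a miss larger than the card's mean error of 2.9 kcal/mol. At the saddle point, C4-C3 measures 2.13 Å to 2.32 Å in eight of ten of the card's reactions, 2.23 Å by the card's estimate and 2.18 Å in the calculation; N9-C6 measures 2.16 Å to 2.43 Å in eight of ten of the card's reactions, 2.30 Å by the card's estimate and 2.27 Å in the calculation.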